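`C=CC[N:1]=[N+:4]=[N-:7].COCC[C:2]#[CH:6]>>C=CC[n:1]1[n:4][n:7][c:2](CCOC)[cH:6]1`

`C=CC[N:1]=[N+:4]=[N-:7].c1cc(C[C:2]#[CH:6])co1>>C=CC[n:1]1[n:4][n:7][c:2](Cc2ccoc2)[cH:6]1`

Each of the two reactions drawn here, read from left to right, is a 1,3-dipolar cycloaddition of an azide to an alkyne.

The methoxymethyl member and the 3-furyl member share one dipole, allyl azide, whose chain of three nitrogens runs from N1, bonded to the allylic methylene, through the central N4, formally positive, to the terminal N7, formally negative. The carbon-carbon double bond of the allyl group stands unaltered in the product. Each partner is a terminal alkyne, with C6 bearing the hydrogen and C2 bearing a carbon chain. In both reactions two bonds form, N1-C6 and N7-C2, and no bond breaks as drawn; the triple bond C6-C2 ends as a bond of the new ring.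

A methylene carbon stands on C2 in both partners, and this carbon carries the one group that is changed. In the methoxymethyl member that group is a methylene bonded to the oxygen of a methyl ether; in the 3-furyl member it is a furan ring. The changed group is separated from C2 by that methylene and holds no reacting atom itself. Each product is a triazole, a five-membered ring of three nitrogens and two carbons, with the allyl group on one ring nitrogen. In this ring C6 retains its hydrogen, and C2 carries the methylene with the changed group.

The numbers compared are barriers at B3LYP-D3(BJ)/def2-SVP in the gas phase; which barrier is the lower is said only for gaps over 1.0 kcal/mol; for either member a barrier is the height above the separated molecules; no structure is optimised anew for the other kind of energy: geometries and harmonic frequencies are those of B3LYP-D3(BJ)/def2-SVP; zero-point-corrected means that the zero-point energy of the harmonic vibrations is added to the electronic energy.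

In electronic energy the barrier is 14.5 kcal/mol for the methoxymethyl member and 13.3 kcal/mol for the 3-furyl member; between the two lies a gap of 1.2 kcal/mol, the 3-furyl member being the lower.

For the methoxymethyl member the barrier in the zero-point-corrected energy is 15.4 kcal/mol, for the 3-furyl member it is 14.0 kcal/mol; the 3-furyl member's is the lower by 1.4 kcal/mol.

With the change of the kind of energy the methoxymethyl member's barrier moves by +0.9 kcal/mol and the 3-furyl member's by +0.7 kcal/mol; taken as the 3-furyl member's barrier less the methoxymethyl member's, the gap is -1.2 kcal/mol in electronic energy and -1.4 kcal/mol in the zero-point-corrected energy, a move of 0.2 kcal/mol.

Taking the counted pairs of the class together, 420 pairs of 327 reactions, by size, the median move is 0.7 kcal/mol for a barrier and 0.1 kcal/mol for a gap, and eight gaps of ten move by 0.2 kcal/mol or less; among the 226 pairs with a called gap in electronic energy the order is the same in the zero-point-corrected energy for 208, the other way round for none and too close to call for 18; this pair is among those counted.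

With a further pair of the class in view, carry the gap over from electronic energy to the zero-point-corrected energy unchanged and allow 0.2 kcal/mol, which covers eight cases of ten; the barriers themselves move at least twice as far: 0.7 kcal/mol in the median against 0.1 kcal/mol; none of these numbers says how accurate the harmonic treatment is.

Here the gap moves by 0.2 kcal/mol and so lies within the 0.2 kcal/mol that eight of ten keep; and the order stands: the lower barrier is the 3-furyl member's in electronic energy and in the zero-point-corrected energy.

How often such an estimate holds was counted on some computed cases of the class; for further cases it may hold less often.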